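`C[C@H]1[C@@H](CO)[C@@H:3]2[N:7]=[N:5][C@H:8]1[CH:4]=[N:6]2`

Nothing has to be made between atoms that start apart; two bonds have to be broken, C8-N5 and N7-C3, in this step: `C[C@H]1[C@@H](CO)[C@@H:3]2[N:7]=[N:5][C@H:8]1[CH:4]=[N:6]2>>C[C@H]1[C@@H](CO)[CH:3]=[N:6][CH:4]=[CH:8]1.[N:5]#[N:7]`.

Let us read the drawing on the left slowly. C3 and C8 are the two bridgeheads of a bicyclic cage, and each carries one hydrogen. Three two-atom bridges join them: N7 and N5, then N6 and C4, then two ring carbons, of which the one next to C3 bears the hydroxymethyl group and the one next to C8 bears the methyl group. Those two substituted carbons keep their groups across the arrow. C3 and C8 each hold four neighbours on the left and three on the right.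

Now the right side of the board. N5-N7 rises to a triple bond and leaves as dinitrogen. C8-C4 rises to a double bond, C3-N6 rises to a double bond, and N6-C4 drops to a single bond. The organic molecule on the right is a six-membered ring holding one nitrogen atom.

As drawn, from left to right, this step is a retro-Diels-Alder loss of dinitrogen from the bridged adduct of an azine and an alkene or allene.

We have some things to ask of the calculation, and our terms go on the board now. The setting, unless another is named: electronic energy, B3LYP-D3(BJ)/def2-SVP, the gas phase, with a barrier measured from the minimum at the reactant end of the path, and bond orders are Wiberg bond orders in the IAO basis.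

Let us put our eyes on C8 and C3 and the nitrogens bonded to them on the computed path: at 3% of the stretch of the path in which the bonds change, the electronic energy at B3LYP-D3(BJ)/def2-SVP in the gas phase is 2.2 kcal/mol above the minimum at the reactant end of the path, with C8-N5 at 1.61 Å (bond order 0.85), N7-C3 at 1.56 Å (0.88).

Where does the transition state lie? The transition state comes at 28% of the stretch of the path in which the bonds change.

How high does that saddle stand? The climb comes out as an 8.7 kcal/mol barrier in electronic energy above the minimum at the reactant end of the path at B3LYP-D3(BJ)/def2-SVP in the gas phase. Beside it we write an 11.5 kcal/mol barrier in electronic energy above the minimum at the reactant end of the path at ωB97M-V/def2-TZVP//B3LYP-D3(BJ)/def2-SVP in the gas phase.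

How far have the two breaking bonds come at the saddle? At the transition state the two breaking bonds stand, on average, at 40% of their change in bond order; under 40% counts as early and over 60% as late, so it is central; the per cent of the stretch measures something else, the place on the way. Along the path the bonds change in one stage.

We return to C8-N5 and N7-C3 on the far side of the saddle, in the calculation: at 49% of the stretch of the path in which the bonds change, the electronic energy at B3LYP-D3(BJ)/def2-SVP in the gas phase is 2.3 kcal/mol above the minimum at the reactant end of the path, with C8-N5 at 2.12 Å (bond order 0.25), N7-C3 at 2.00 Å (0.30).

The path goes on beyond the point at 49% of that stretch: the energy there is still 31.8 kcal/mol above the minimum at the product end of the path. The step as a whole has a -29.5 kcal/mol reaction energy in electronic energy between the minima at the two ends of the path at B3LYP-D3(BJ)/def2-SVP in the gas phase.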